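Start with the nitrogen chain in `C/[N:7]=[N+:6](\C)[N-:9]C(=O)CC#N`. N7 sits at one end and carries a methyl group, and it is double-bonded to N6. N6 stands in the middle with a second methyl group and the formal positive charge. N9 sits at the other end with the formal negative charge and an acyl group, whose carbonyl carbon is bonded directly to N9 and whose tail ends in a cyano group. The partner is the terminal alkyne `FC(F)(F)[C:3]#[CH:1]`, where C3 carries the trifluoromethyl group and C1 carries a hydrogen.

Both ends of the chain have to bond to the alkyne, and the product is a five-membered ring of N7, N6, N9, C1 and C3. C3-C1 drops from a triple to a double bond, and N7-N6 drops to a single bond. The same atoms can line up in two ways. On path 2, N7 bonds to C3 and N9 bonds to C1, giving `C[N:7]1[C:3](C(F)(F)F)=[CH:1][N:9](C(=O)CC#N)[N:6]1C`, with the trifluoromethyl group beside N7. On path 1, N7 bonds to C1 and N9 bonds to C3, giving `C[N:7]1[CH:1]=[C:3](C(F)(F)F)[N:9](C(=O)CC#N)[N:6]1C`, with the trifluoromethyl group beside the acylated N9.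

The forecaster reasoned that the acyl group would drain negative charge from N9 into the carbonyl. It reasoned that N7 would then be the stronger nucleophilic end of the chain. The forecaster thought that the trifluoromethyl group would let C3 tolerate negative charge best. It inferred that C1 should be the carbon a nucleophile attacks. The forecaster judged that path 1 would match N7 with C1 and N9 with C3. It argued that path 2 would be a mismatch. The forecaster expected that path 1 would have the lower barrier; it also guessed how large the gap would be.

Unless something else is named, an energy here is an electronic energy at ωB97M-V/def2-TZVP on geometries from B3LYP-D3(BJ)/def2-SVP in the gas phase, and a barrier is counted from the separated molecules. On the order of the two barriers, the blind forecast that path 1 would have the lower barrier does not hold: the barrier in electronic energy above the separated molecules at ωB97M-V/def2-TZVP//B3LYP-D3(BJ)/def2-SVP in the gas phase on path 1, 10.4 kcal/mol, is higher than that on path 2, 6.7 kcal/mol. Now the size of the gap. The blind forecast of 2.5 kcal/mol for the gap by which path 1 would lie below the other, both barriers taken in electronic energy above the separated molecules at ωB97M-V/def2-TZVP//B3LYP-D3(BJ)/def2-SVP in the gas phase, came out 6.2 kcal/mol too large.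

Next come the two transition states, each with the reacting atoms in a ring of five. The bond orders are of Wiberg's kind, in the IAO basis, at B3LYP-D3(BJ)/def2-SVP. Path 2 comes to its saddle point with lengths of 2.16 Å for N7-C3 and 2.10 Å for N9-C1 at the transition state of path 2. At the transition state of path 2, N9-C1 and N7-C3 are about equally far along. Path 1 comes to its own with lengths of 2.10 Å for N7-C1 and 2.22 Å for N9-C3 at the transition state of path 1. N7-C1 and N9-C3 are about equally far along at the transition state of path 1.

Setting the two barriers side by side, the barrier in electronic energy above the separated molecules at ωB97M-V/def2-TZVP//B3LYP-D3(BJ)/def2-SVP in the gas phase of path 1 lies 3.7 kcal/mol above that of path 2. Path 2 is favoured over path 1, of the paths computed.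

How far has each path come at its saddle point? The two paths are about the same in the mean share of their change in bond order that the two forming bonds have made and the synchronicity, all at the transition state. And where on the path do the two saddle points stand? The transition state is early in both paths.

The two products differ in where the trifluoromethyl group sits on the ring. For these two rings, the reaction energy in electronic energy between the separate, relaxed molecules of the two sides at ωB97M-V/def2-TZVP//B3LYP-D3(BJ)/def2-SVP in the gas phase on path 2, -65.6 kcal/mol, is lower than that on path 1, -62.8 kcal/mol. One more comparison comes from the method used for the geometries: the barrier in electronic energy above the separated molecules at B3LYP-D3(BJ)/def2-SVP in the gas phase on path 2, 1.0 kcal/mol, is lower than that on path 1, 5.1 kcal/mol.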